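`CC(C)(C)[N:4]=[N+:3]=[N-:2].c1coc([C:1]#[CH:7])n1`

Both reactions in this pair start from one alkyne, `[CH:7]#[C:1]c1ncco1`, whose triple bond runs from C7, the carbon that carries hydrogen, to C1, the carbon that carries the oxazole ring. Both also use an azide chain of three nitrogens, N4, N3 and N2, and both join that chain to the alkyne in a triazole, a ring of five atoms. For the tert-butyl member the step is drawn as `CC(C)(C)[N:4]=[N+:3]=[N-:2].c1coc([C:1]#[CH:7])n1>>CC(C)(C)[n:4]1[n:3][n:2][c:1](-c2ncco2)[cH:7]1`. Two bonds form, N4-C7 and N2-C1, and C7-C1 ends up as a bond of the new ring. N3 takes no new partner and stays between N4 and N2.

The one change lies in the azide: `CC(C)(C)[N:4]=[N+:3]=[N-:2]` carries a tert-butyl group, `CS(=O)(=O)[N:4]=[N+:3]=[N-:2]` a methylsulfonyl group. In both molecules the group stands on N4, and N4 is itself one of the atoms that receive a new bond. The change sits on a reacting atom and not further off. Three questions are open. How high is the barrier in each member? What happens at N4-C7, the bond that starts from the changed atom, and at N2-C1, at the other end of the chain? And what becomes of the charges on the two nitrogen ends?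

For the energies that come now, unless something else is named, barriers are counted from the separated molecules and given in electronic energy, in the gas phase, at ωB97M-V/def2-TZVP//B3LYP-D3(BJ)/def2-SVP. With the group exchanged, going from the methylsulfonyl member to the tert-butyl member lowers the barrier in electronic energy above the separated molecules at ωB97M-V/def2-TZVP//B3LYP-D3(BJ)/def2-SVP in the gas phase by 1.6 kcal/mol, from 20.3 kcal/mol to 18.7 kcal/mol. Where in the transition state does that difference lie? For this inspection, charges are IAO charges and bond orders are Wiberg bond orders in the IAO basis, at B3LYP-D3(BJ)/def2-SVP.

The bond to examine now is N4-C7, which starts at the atom bearing the group, with N2-C1 beside it. N2-C1 at the transition state of the methylsulfonyl member, 2.28 Å, is longer than N4-C7, 2.12 Å. For the tert-butyl azide, N4-C7 at the transition state of the tert-butyl member, 2.14 Å, is shorter than N2-C1, 2.26 Å. Across the pair, the two members are about the same in the N4-C7 distance, the N2-C1 distance, the charge on C7 and the charge on C1, all at the transition state.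

How evenly do the two new bonds change within each member? N4-C7 and N2-C1 are about equally far along at the transition state of the methylsulfonyl member, and at the transition state of the tert-butyl member, N4-C7 and N2-C1 are about equally far along. Where on the path does the saddle point lie? Here the transition state is early in both members.

The step ends in a triazole in both cases, and that end point is the next thing to compare. The reaction energy in electronic energy between the separate, relaxed molecules of the two sides at ωB97M-V/def2-TZVP//B3LYP-D3(BJ)/def2-SVP in the gas phase for the methylsulfonyl member, -68.9 kcal/mol, is higher than that for the tert-butyl member, -78.4 kcal/mol.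

The reacting nitrogens remain. At N4, the atom bearing the group, the charge on N4 at the transition state of the methylsulfonyl member, -0.43 e, is more negative than that at the transition state of the tert-butyl member, -0.20 e. On N2, at the other end of the chain, the charge on N2 at the transition state of the methylsulfonyl member, -0.10 e, is more positive than that at the transition state of the tert-butyl member, -0.15 e. Does the charge on N2 at the transition state go along with the barrier in this pair?

In this pair the lower barrier in electronic energy above the separated molecules at ωB97M-V/def2-TZVP//B3LYP-D3(BJ)/def2-SVP in the gas phase goes with the more negative charge on N2 at the transition state.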